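Bonds to make and break in `CC(=O)[C:1]#[N+:9][N-:7]C.COC[C:3]#[N:8]>>COC[c:3]1[n:7](C)[n:9][c:1](C(C)=O)[n:8]1`: C1-N8 forms and N7-C3 forms, and neither partner loses a bond completely. One partner is a chain of three atoms, C1, N9 and N7, with C1-N9 drawn as a triple bond, the positive formal charge on N9 and the negative one on N7. C1 carries an acetyl group. N7 carries a methyl group. The other partner is methoxyacetonitrile: its cyano group is C3 triple-bonded to N8, and C3 sits on a methylene that carries the methoxy oxygen. N8 has nothing on it apart from C3. Neither C1-N9 nor N8-C3 stays a triple bond: both are ring bonds in the product. That product holds a new five-membered ring, a triazole, made of C1, N8, C3, N7 and N9. The formal charges are gone. C1 now bears N8 beside N9 and the acetyl group, C3 bears N7 beside N8 and the methylene, and N7 bears C3 beside N9 and its methyl.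

This reaction's class has a card (a summary in numbers, counted over reactions of one class), which rests on 55 reactions of our own computing; each is, as drawn, a 1,3-dipolar cycloaddition of a nitrile imine to a nitrile; all of them pair a nitrile imine with a nitrile whose cyano group stands on a saturated carbon or an aromatic ring, a cyanoformate ester, a carbamoyl cyanide, a sulfonyl cyanide, or an N,N-disubstituted cyanamide. Energies are electronic energies at ωB97M-V/def2-TZVP//B3LYP-D3(BJ)/def2-SVP in the gas phase; a barrier counts from the separated molecules. With 5.7 kcal/mol as their median, eight of ten of the card's barriers fall between 2.1 kcal/mol and 8.5 kcal/mol. The card's test on itself: each member is left out in turn and given the median of the others; the mean absolute error is 2.3 kcal/mol, and 47% of the estimates lie within two kcal/mol. This reaction's own estimate, made without it, is 5.7 kcal/mol. The calculation on this reaction itself puts the barrier at 5.7 kcal/mol. Of the card's barriers eight in ten fill a range, and this one lies inside it. The estimate came out exactly right, to the tenth; the card's mean error is 2.3 kcal/mol. At the saddle point, eight of ten of the card's reactions show C1-N8 at 1.96 Å to 2.38 Å; estimate 2.11 Å, calculation 2.10 Å; eight of ten of the card's reactions show N7-C3 at 2.14 Å to 2.70 Å; estimate 2.34 Å, calculation 2.35 Å. N7-C3 is the longer of the two forming bonds in the card's estimate and in the calculation alike.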